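On seeing `C=[CH:6][NH:5][C:7]#[C:3][NH2:9]` beside `[H]/[N:5]=[C:7](\[C-:3]=[NH2+:9])[CH:6]=C`, the forecaster thought of a shift of the vinyl group from N5 to the neighbouring carbon C7. As drawn, the bond N5-C6 breaks and the bond C6-C7 forms. The link between N5 and C7 is there on both sides of the arrow.

What would the saddle point look like? The forecaster pictured C6 bridging N5 and C7 in a three-membered arrangement. It reasoned that the migrating carbon would have to pass over the bond between N5 and C7 while the lone pair on nitrogen reorganised into the new double bond.

How high would the barrier be? The forecaster argued that a shift of this kind should have no easy route. It expected some help from the alkyne at C7, which should accept the incoming carbon. It also expected the vinyl group to interact with both ends of the bridge, and it thought that this would make the shift cheaper than that of a saturated alkyl group. The amino group on C3 was expected to steady the electron density that would gather on C3. Even with these aids, the forecaster expected the climb to be costly.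

How long would the two partial bonds be, and where on the path would the saddle point lie? The forecaster expected N5-C6 to be stretched beyond an ordinary single bond. It expected C6-C7 to be still long. The forecaster judged that the product would lie above the reactant, and it thought that the two partial bonds would be alike in length. From both points the forecaster concluded that the transition state would be central.

Now the geometry of the optimised saddle point, which has a single imaginary frequency of 651i cm-1. Three of the labelled atoms, N5, C6 and C7, form a ring there. For the bond being made, the calculation finds C6-C7 at 1.52 Å at the transition state, and the path ends with C6-C7 at 1.49 Å at the product end of the path. On this length, the blind forecast of 1.95 Å for C6-C7 at the transition state came out 0.43 Å too long.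

The other side of the ring is the bond being given up. It starts out as N5-C6 at 1.40 Å at the reactant end of the path, and the saddle point has N5-C6 at 1.77 Å at the transition state. The forecast of 1.85 Å for N5-C6 came out 0.08 Å too long, which counts as a hit.

Which of the two bonds moves in the imaginary mode? In the computed vibration, of the stretching of the two forming and breaking bonds in the imaginary mode, N5-C6 makes up 98%.

The question of height comes next. A convention is needed for it: energies are given in electronic energy at M06-2X/def2-TZVP//B3LYP-D3(BJ)/def2-SVP in the gas phase, unless something else is named, and a barrier is counted from the minimum at the reactant end of the path. Three functionals were applied to the same geometries: with the saddle point and the minima on both sides kept as optimised at B3LYP-D3(BJ)/def2-SVP, the barrier in electronic energy above the minimum at the reactant end of the path in the gas phase comes to 61.3 kcal/mol at B3LYP-D3(BJ)/def2-SVP, 63.6 kcal/mol at ωB97M-V/def2-TZVP and 66.6 kcal/mol at M06-2X/def2-TZVP. As to the height, the blind forecast of 42.0 kcal/mol for the barrier in electronic energy above the minimum at the reactant end of the path at M06-2X/def2-TZVP//B3LYP-D3(BJ)/def2-SVP in the gas phase came out 24.6 kcal/mol too low. The end point of the path lies at a reaction energy of 9.6 kcal/mol in electronic energy between the minima at the two ends of the path at M06-2X/def2-TZVP//B3LYP-D3(BJ)/def2-SVP in the gas phase.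

How far have the bonds come when the top is reached? For this, by bond order is meant the Wiberg bond order in the IAO basis, by charge the IAO charge, at B3LYP-D3(BJ)/def2-SVP. The ring contains C6-C7 with a bond order of 0.82 at the transition state and N5-C6 with a bond order of 0.52. Outside the ring, the chain toward the amino group shows C7-C3 with a bond order of 1.56 and N9-C3 with a bond order of 1.52. Expressed as progress, C6-C7 has made 79% of its change in bond order, whereas N5-C6 has made 54% of its change in bond order. The computed path adds that the path has a single stage and that along the path C6-C7 changes before N5-C6.

Where on the path, then, does the saddle point stand? By the bond orders, on average the two forming and breaking bonds stand at 66% of their change in bond order at the transition state. Regarding its position, the blind forecast that the transition state would be central does not hold: this is a late transition state.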